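`FC(F)(F)Oc1ccc([C:10]2=[CH:7][C:6](=[O:4])[C:3](=[O:2])[O:5]2)cc1`

On C10 of `FC(F)(F)Oc1ccc([C:10]2=[CH:7][C:6](=[O:4])[C:3](=[O:2])[O:5]2)cc1` sits a phenyl ring that carries a trifluoromethoxy group at its para position. The same carbon is bonded to the ring oxygen O5 and, by a double bond, to C7. C7 bears one hydrogen and no other substituent. Its neighbour C6 is a ketone carbon with the oxygen O4. C3 is a carbonyl carbon too, with the oxygen O2, and it is bonded to both C6 and O5. The ring has five members: C10, C7, C6, C3 and O5. Its two carbonyl groups stand on adjacent ring atoms, and one atom, C7, lies between C6 and the carbon that bears the phenyl ring.

The reaction as drawn is `FC(F)(F)Oc1ccc([C:10]2=[CH:7][C:6](=[O:4])[C:3](=[O:2])[O:5]2)cc1>>FC(F)(F)Oc1ccc([C:10]([CH:7]=[C:6]=[O:4])=[O:5])cc1.[C-:3]#[O+:2]`.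

The step drawn here, read from left to right, is a loss of carbon monoxide from a furan-2,3-dione to an alpha-oxoketene.

Reading the two sides against each other, O5-C3 breaks and C3-C6 breaks. Both of these bonds belong to C3, the one ring carbon that departs. It departs with O2 as `[C-:3]#[O+:2]`, which is drawn with a formal negative charge on C3 and a formal positive charge on O2. C3-O2 rises to a triple bond. The other four ring atoms stay joined and make up the open chain of `[O:4]=[C:6]=[CH:7][C:10](=[O:5])c1ccc(OC(F)(F)F)cc1`. O5 stays on C10, and O5-C10 rises to a double bond, which turns C10 into a ketone carbon. C7-C10 drops to a single bond. C6-C7 rises to a double bond, and C6 becomes the ketene carbon, bonded to C7 on one side and to O4 on the other. The bond to O4 is drawn double on both sides of the arrow. C7 now stands between the ketone carbon C10 and the ketene carbon C6, and it still bears only its hydrogen. The phenyl ring stays on C10, and neither it nor the trifluoromethoxy group changes a bond. Of the labelled atoms, none is bonded in the products to a partner it lacked in the reactant: beyond the two bonds that break, every change is a change of order on a bond already present.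

Counted from the minimum at the reactant end of the path, the energies are electronic, at B3LYP-D3(BJ)/def2-SVP in the gas phase; how far a bond has come is measured by the share made of its change in Wiberg bond order from end to end of the path. The step has a barrier of 28.1 kcal/mol and a reaction energy of +18.8 kcal/mol. At the saddle point O5-C3 measures 2.07 Å (bond order 0.25) and C3-C6 measures 2.08 Å (bond order 0.36). At the saddle point the two breaking bonds have come 68% of their way on the mean; its class, 158 steps computed alike, has a median of 69%, with eight of ten from 65% to 74%: this step lies inside that span. Cut in two at their median reaction energy, +18.8 kcal/mol, these steps part so: the less uphill half has its saddle points at a median of 67%, the other half at 72%: in this class the bonds have come less far at the saddle points of the less uphill steps; this step is of the less uphill half. The 87 classes computed alike, cut in three by their median reaction energies: in the most downhill third (-107.9 kcal/mol to -31.5 kcal/mol) the classes' saddle points lie at a median of 27%, in the middle third at 39%, in the third at the uphill end (-9.5 kcal/mol to +39.7 kcal/mol) at 51%; this step's class, at +18.8 kcal/mol, is of the last third; for related steps textbooks know this direction, the more downhill the earlier the saddle point, as the Hammond postulate. Of every 100 steps of this step's class 78 have the bond in O5-C3's place further along at the saddle point, 0 the one in C3-C6's place, and in 22 the two are level or no call can be made; in this step O5-C3 is the further along. A next step of this step's class has 5 points to allow for around the class's median: eight of ten or more of its steps keep within that; less far the less uphill that next step is.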